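`C[C:2](C)=[S+:9][O-:6].Fc1cccc([C:4]#[CH:3])c1`

Can you walk me through what happens when this sulfine meets this alkyne?

Gladly. Start with the ring of five atoms in which the bonds change: C2, S9, O6, C3 and C4. Three of them come from one molecule, the chain C2, S9, O6, and two come from the other, C4 and C3. Here is the reaction as drawn: `C[C:2](C)=[S+:9][O-:6].Fc1cccc([C:4]#[CH:3])c1>>C[C:2]1(C)[S:9][O:6][CH:3]=[C:4]1c1cccc(F)c1`.

As drawn, from left to right, this step is a 1,3-dipolar cycloaddition of a sulfine (a thiocarbonyl oxide) to an alkyne.

Read the left side with care. C2 carries two methyl groups and is double-bonded to S9. S9 carries a positive formal charge and is bonded to O6, which carries a negative formal charge. In the alkyne, C4 and C3 are joined by a triple bond; C4 carries the fluorophenyl ring and C3 carries the hydrogen.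

Now read the right side. C2 is bonded to C4 and O6 is bonded to C3, so the chain and the alkyne close into one ring. Two bonds form, C2-C4 and O6-C3. C2-S9 drops to a single bond, and C4-C3 drops to a double bond. The formal charges on S9 and O6 are gone from the drawing, and the methyl groups, the hydrogen and the fluorophenyl ring stay on the atoms that held them.

To follow these changes along the path, we need a scale for energies and one for bonds. Unless the sentence names something else, read every energy as electronic energy at B3LYP-D3(BJ)/def2-SVP in the gas phase and every barrier as measured from the complex of the two partners. Charges are IAO charges and bond orders are Wiberg bond orders in the IAO basis.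

Look at the pairs of atoms that have to join: C2 with C4, and O6 with C3. 1% into the stretch of the path in which the bonds change, the electronic energy at B3LYP-D3(BJ)/def2-SVP in the gas phase stands at 9.9 kcal/mol above the complex of the two partners; C2-C4 is 2.84 Å long (bond order 0.04), O6-C3 is 2.35 Å long (0.09).

Where does the transition state lie? 35% of the stretch of the path in which the bonds change lies before the transition state. How far have the bond changes come at that point? Judged by how far the bond changes have come at the transition state, 32% on average (under 40% early, over 60% late), the transition state is early; the per cent of the stretch says where it lies on the way, which is another measure. How high is the barrier there? The climb comes out as a 20.8 kcal/mol barrier above the complex of the two partners, in electronic energy at B3LYP-D3(BJ)/def2-SVP in the gas phase. Beside it stands a 29.6 kcal/mol barrier above the complex of the two partners, in electronic energy at ωB97M-V/def2-TZVP//B3LYP-D3(BJ)/def2-SVP in the gas phase. The path runs in one stage.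

Stay with C2-C4 and O6-C3 on the other side of the saddle point. 51% into the stretch of the path in which the bonds change, the electronic energy at B3LYP-D3(BJ)/def2-SVP in the gas phase stands at 14.1 kcal/mol above the complex of the two partners; C2-C4 is 2.33 Å long (bond order 0.44), O6-C3 is 1.65 Å long (0.74).

The path goes on beyond the point at 51% of that stretch: the energy there is still 62.1 kcal/mol above the minimum at the product end of the path. The calculation gives a reaction energy of -48.0 kcal/mol between the minima at the two ends of the path, in electronic energy at B3LYP-D3(BJ)/def2-SVP in the gas phase. A basis as small as def2-SVP describes oxidised sulfur poorly. With the geometries unchanged, a better level, ωB97M-V/def2-TZVP, gives this step a reaction energy of -39.0 kcal/mol.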